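The forecaster reasoned from `C[Si](C)(C)C[C@H:7]1[C:9](=O)[CH:2]=[C:1]1C(F)(F)F>>C[Si](C)(C)C/[CH:7]=[C:1](\C(F)(F)F)[CH:2]=[C:9]=O` that the single bond between the carbonyl carbon C9 and the saturated ring carbon C7 would stretch and cleave. The step drawn here, read from left to right, is an electrocyclic ring opening of a cyclobutenone to a vinylketene.

The drawing fixes what has to happen. The reactant contains a four-membered ring of carbon atoms. Its members are C7, C9, C2 and C1, with the carbonyl group at C9 and a double bond between C2 and C1. The trimethylsilylmethyl group stands on C7 beside one hydrogen, the trifluoromethyl group stands on C1, and C2 bears one hydrogen. In the product the ring is gone: C9-C7 breaks, C1-C7 rises to a double bond, C2-C1 drops to a single bond and C9-C2 rises to a double bond. C9 keeps its oxygen and becomes the middle carbon of the ketene. C7 is a stereocentre in the reactant, and in the product it is an alkene carbon with a defined geometry about C1-C7. Every substituent stays on the carbon that carried it.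

The forecaster pictured a pericyclic process of four electrons, with C7 rotating as the bond lengthens. The forecaster assumed that this rotation would be conrotatory. The silylmethyl group should swing outward during that motion. The forecaster reasoned that the developing p-like orbital at C7 could align with the carbon-silicon bond, and that this sigma donor should ease the opening somewhat. To the forecaster the trifluoromethyl group on C1 would be of small help, because it would withdraw electrons from the forming conjugation of the ketene. The forecaster concluded that these substituent effects should settle the barrier of the opening. The forecaster pictured the C9-C7 distance at the saddle point as lying between a normal single bond and a separated pair of atoms. The forecaster expected a well developed transition state short of the product, central along the path.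

What does the calculation make of the breaking bond? Its optimised structures have C9-C7 at 1.57 Å at the reactant end of the path and C9-C7 at 2.07 Å at the transition state. The forecast of 2.15 Å for C9-C7 is 0.08 Å longer than the calculated value and counts as a hit.

How far have the bonds moved at that point? For what comes next, by bond order is meant the Wiberg bond order in the IAO basis, by charge the IAO charge, at B3LYP-D3(BJ)/def2-SVP. The bond orders begin with C9-C7 with a bond order of 0.46 at the transition state beside C9-C2 with a bond order of 1.30. Along the chain from C2 to C7 stand C1-C7 with a bond order of 1.26 and C2-C1 with a bond order of 1.44. C9-C7 has covered 52% of the way to its product bond order. As for the position on the path, the blind forecast that the transition state would be central holds: the saddle point is central. Along the path the bonds change in one stage.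

The two atoms of the breaking bond also carry charges. The calculation assigns C9 with a charge of 0.38 e at the reactant end of the path and C7 with a charge of -0.14 e. Next stand C9 with a charge of 0.37 e at the transition state and C7 with a charge of -0.18 e.

Where does the step end, and how high is the climb on the way there? The energies need their frame: unless something else is named, an energy here is a free energy (low modes after Grimme, 1 atm) at ωB97M-V/def2-TZVP on geometries from B3LYP-D3(BJ)/def2-SVP in the gas phase, and a barrier is counted from the minimum at the reactant end of the path. The overall balance of the step comes to a -6.7 kcal/mol reaction energy in free energy (low modes after Grimme, 1 atm) between the minima at the two ends of the path at ωB97M-V/def2-TZVP//B3LYP-D3(BJ)/def2-SVP in the gas phase. Going from the gas phase to the SMD (solvation model based on density) continuum model of acetonitrile at B3LYP-D3(BJ)/def2-SVP, in electronic energy, raises the barrier, counted from the reactant at its lowest located minimum, by 1.4 kcal/mol. Going from the gas phase to a conductor-like polarizable continuum model of toluene at B3LYP-D3(BJ)/def2-SVP, in electronic energy, moves the barrier, counted from the reactant at its lowest located minimum, by 0.6 kcal/mol, which counts as about the same. Five levels then give the climb itself: with the saddle point and the minima on both sides kept as optimised at B3LYP-D3(BJ)/def2-SVP, the barrier in free energy (low modes after Grimme, 1 atm) above the minimum at the reactant end of the path in the gas phase comes to 19.7 kcal/mol at B3LYP-D3(BJ)/def2-SVP, 23.3 kcal/mol at M06-2X/6-31G(d), 20.9 kcal/mol at PBE0-D3(BJ)/def2-TZVP, 24.2 kcal/mol at ωB97X-D/6-311+G(d,p) and 23.1 kcal/mol at ωB97M-V/def2-TZVP. The blind forecast of 30.0 kcal/mol for the barrier in free energy (low modes after Grimme, 1 atm) above the minimum at the reactant end of the path at ωB97M-V/def2-TZVP//B3LYP-D3(BJ)/def2-SVP in the gas phase lies 6.9 kcal/mol over the calculated value.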